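The forecaster saw the structures, the bonds that change, the level, the medium and what was asked. It saw no number from the calculation. I start where it started, with the drawing: `c1cc2c([c:1](c(Br)cc2cc1)[O-:8])Cc1c(-c2ccc(cc2)C)[nH][nH]c1=O.C[CH2:2][Br:5]>>c1(ccc(-c2[nH][nH]c(c2Cc2[c:1]([O:8][CH2:2]C)c(cc3ccccc32)Br)=O)cc1)C.[Br-:5]`. The drawing shows a halide displacement at carbon by an aryloxide.

I read the atoms. O8 sits on C1 of the naphthalene ring and carries the formal negative charge. C2 is the methylene carbon of the bromoethane, and it is bonded to Br5. O8-C2 forms and C2-Br5 breaks. I commit to that reading and turn to the reasoning.

The forecaster pictured O8 attacking C2 from the side opposite Br5. It reasoned that this anion would be a fairly weak nucleophile. It thought that charge would spread into the naphthalene ring. The forecaster argued that the ortho bromine would draw charge down further. It expected the acidic nitrogen-hydrogen groups of the pyrazolone ring to fold over the oxide and stabilise the reactants. Part of that stabilisation should be lost with charge leaving O8, so the barrier should rise somewhat. The methyl branch at C2 should add a small penalty. The forecaster reasoned that a delocalized nucleophile would need a moderately advanced approach. It expected O8-C2 to stay well above its final length. It expected C2-Br5 to be clearly stretched. The forecaster then guessed one barrier and one length for each of these two bonds.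

Now I check each of these guesses against the calculation, one at a time.

Both geometries and energies were obtained with OrbMol v2, a neural network potential. For the energies, the zero is the partners' complex, with gas-phase free energy (298 K and 1 atm, low modes treated after Grimme), save where noted. The step carries an 18.4 kcal/mol barrier. For the barrier itself, the blind guess of 20.0 kcal/mol for the barrier was 1.6 kcal/mol too high. The barrier comes from a single starting conformer.

Now the geometry. The calculation yields O8-C2 of length 2.01 Å at the transition state. The forecast of 2.00 Å for O8-C2 ended up 0.01 Å too short. For comparison, I note O8-C2 of length 1.46 Å at the end of the path.

Next I want bond orders. GFN2-xTB supplied both the charges and the Wiberg bond orders. The forming bond shows O8-C2 with a bond order of 0.32 in the transition state. The ring bond to oxygen shows C1-O8 with a bond order of 1.31. The three reacting atoms around C2 show O8-C2-Br5 at 167° at the transition state.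

I turn to the leaving bond. I set down a C2-Br5 distance of 1.98 Å in the path's first minimum. Its bond order comes out as C2-Br5 with a bond order of 0.49 at the saddle. I read a C2-Br5 distance of 2.50 Å in the transition structure, and the guess of 2.36 Å for C2-Br5 came out 0.14 Å too short. The potential mimics ωB97M-V with def2-TZVPD.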